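Notes to self, one case. The forecaster had the structures, the bonds that change, the level, the medium and what was asked, and it saw no number from the calculation.

The reaction as drawn: `c1c2/C(=N\Nc3nc4n(c([nH]c(=O)c4n3C[C@@H:4]([O:2][C:7](=[O:6])C)[CH2:9]Oc3ccccc3)=O)C)C(Nc2ccc1)=O>>[OH:6][C:7](=[O:2])C.n1(C)c([nH]c(c2n(c(nc21)N/N=C1/C(Nc2ccccc12)=O)C/[CH:4]=[CH:9]\Oc1ccccc1)=O)=O`. This is a loss of acetic acid from an acetate.

Reading the drawing: C4 bears O2, C9 and a methylene on a ring nitrogen, and C9 bears the phenoxy group and H9. O2 links C4 to C7, and C7 carries O6 as its carbonyl oxygen, plus a methyl group. O6-H9 forms, O2-C4 breaks and C9-H9 breaks. C7-O6 turns into a single bond, C7-O2 rises to a double bond and C4-C9 becomes double. The products are acetic acid, with the former H9 on O6, and the alkene with the phenoxy group on C9.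

The forecaster reasoned that no charged intermediate would be available in the gas phase. It expected one transition state to carry the whole change, with O6 reaching across to take H9 from C9 as O2-C4 broke. It reasoned that cleavage of O2-C4 should run ahead of the proton transfer, with partial cationic character on C4. The forecaster thought that a secondary carbon at C4 would normally lower the barrier. It argued that the methylene on the ring nitrogen and the phenoxy oxygen on C9 would both withdraw charge and offset part of that benefit. It concluded that the barrier should lie close to that of ordinary secondary acetates or slightly above. It also reasoned that an electronic energy would include no zero-point softening of the breaking carbon-hydrogen bond. The forecaster expected strong stretching of O2-C4 in the transition structure and advanced cleavage of that bond. It expected H9 to lie between C9 and O6, somewhat nearer C9.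

Now the numbers. The source of both geometries and energies is a neural network potential named OrbMol v2. The potential was built to copy ωB97M-V/def2-TZVPD. Each electronic energy holds a correction from a small network trained on similar steps at the potential's target DFT level. Barriers start from the minimum at the start of the path, as gas-phase electronic energy.

Height of the step: the calculation gives a 50.3 kcal/mol barrier. The blind guess of 47.0 kcal/mol for the barrier proved 3.3 kcal/mol too low. The step as drawn carries an energy change of 7.4 kcal/mol, from the first minimum to the last, the products lying together as one complex. The barrier comes from a single starting conformer.

On to the geometry of the saddle point. GFN2-xTB gave the bond orders, of Wiberg's kind. Around the carbon skeleton of the step, the calculation returns a bond order of 1.43 for C7-O6 in the transition structure, a bond order of 1.46 for C7-O2 and a bond order of 1.35 for C4-C9.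

For the new bond to hydrogen there is a bond order of 0.37 for O6-H9, with an O6-H9 separation of 1.29 Å in the transition state. In the product the optimised structure has O6-H9 at 0.99 Å at the product end.

The breaking carbon-oxygen bond shows a bond order of 0.34 for O2-C4 in the transition structure. The reactant has O2-C4 at 1.44 Å at the reactant end of the path, and the saddle point has O2-C4 at 1.99 Å at the saddle. The forecast of 2.10 Å for O2-C4 proved 0.11 Å too long.

For the breaking carbon-hydrogen bond the computed value is a bond order of 0.44 for C9-H9. The reactant has C9-H9 of length 1.09 Å at the path's start, and the transition state has C9-H9 of length 1.32 Å at the saddle. The forecast of 1.30 Å for C9-H9 came out 0.02 Å too short. The electronic energies contain no zero-point energy, while a hydrogen moves in this step. The drawing leaves out a hydrogen bond from the former H9 to a carbonyl oxygen, present at the end.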